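Student: How does a methoxy-substituted three-membered ring turn into an open chain with a two-coordinate carbon, and what does that cost?

Start with what can be read off the drawing alone. The reactant is `C[O:5][CH:7]1C[CH2:8]1`, the product `C[O+:5]=[C-:7]C[CH3:8]`. C7 is the ring carbon that carries the methoxy oxygen O5 and the hydrogen H7; C8 is a neighbouring methylene carbon of the ring. Three bonds change as drawn. The ring bond C7-C8 breaks. C7-H7 breaks. C8-H7 forms. The hydrogen moves from one end of the breaking ring bond to the other, so the reacting atoms C7, C8 and H7 make a ring of three atoms at the saddle point. In the product C7 keeps two neighbours, and the bond O5-C7 is drawn double, with formal charges on both atoms.

From these structures the forecaster read the step backwards, as a divalent carbon that would insert into the bond between a carbon and its hydrogen to close the ring. It expected a strongly unfavourable reaction energy, eased by the lone pair of the methoxy oxygen, and on top of that a reverse barrier that should not be negligible; the forward barrier should therefore be very high. The forecaster also reasoned that in such an insertion the hydrogen would travel ahead of carbon-carbon bond making. Read in the forward sense, the ring bond should then be widely stretched at the saddle point, while the hydrogen should still sit only somewhat pulled away from its original carbon, and the ring cleavage should be the further advanced of the two.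

Now the geometry, at B3LYP-D3(BJ)/def2-SVP in the gas phase. The calculation gives C8-H7 at 1.39 Å and C7-H7 at 1.31 Å and C7-C8 at 1.93 Å at the transition state. On the hydrogen's old bond, the forecast of 1.40 Å for C7-H7 came out 0.09 Å too long, which counts as a hit. On the ring bond, the forecast of 2.25 Å for C7-C8 came out 0.32 Å too long.

How far has each bond come? By bond order, C7-C8 has come 45% of the way from its reactant to its product Wiberg bond order, and C7-H7 has come 42% of the way from its reactant to its product Wiberg bond order. For the new bond, C8-H7 has come 40% of the way from its reactant to its product Wiberg bond order. On the question of advance, the blind forecast that C7-C8 would be further along than C7-H7 at the transition state stays open: the calculation does not settle it. As for its place on the path, this is a central transition state.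

Only now the energy. This level of theory gives a barrier of 58.3 kcal/mol in electronic energy above the minimum at the reactant end of the path, and the step ends with a reaction energy of 31.3 kcal/mol in electronic energy. On the height, the forecast of 68.0 kcal/mol for the barrier in electronic energy came out 9.7 kcal/mol too high.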